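In `C[O:5][C:6](=O)[CH:7](C)[C:3]#N` two groups hang on one carbon: C7 bears the cyano carbon C3 and the ester carbon C6, and beside them a methyl group and one hydrogen. The ester carbon C6 bears the carbonyl oxygen and the methoxy oxygen O5, and O5 carries the methyl group of the ester. The reaction as drawn is `C[O:5][C:6](=O)[CH:7](C)[C:3]#N>>C[CH:7]=[C:6]=O.C[O:5][C:3]#N`. The bonds that change in this step: a carbon-oxygen bond forms, a carbon-carbon bond breaks, a carbon-oxygen bond breaks and a carbon-carbon single bond becomes a double bond; the members of its class, steps that start from one molecule, drawn from two public data sets and recomputed here, share this pattern. The class takes in which changing bonds share an atom and leaves out all else in a structure; in size the members go up to 10 non-hydrogen atoms. The starting molecule is a methyl ester with a cyano group on the carbon next to its carbonyl, and it comes apart into two molecules. In the drawing O5 and C3 are joined through C6 and C7, a chain of four atoms. In the step C6-O5 breaks and C7-C3 breaks, O5-C3 forms as a new bond, and C7-C6 rises to a double bond. At the saddle point these four reacting atoms form a ring. The two products are methylketene `C[CH:7]=[C:6]=O`, in which C6 has double bonds to C7 and to its oxygen, and methyl cyanate `C[O:5][C:3]#N`, in which C3 bears O5 beside its triple bond to nitrogen. Counted from the minimum at the reactant end of the path: electronic energies, gas phase, geometries from B3LYP-D3(BJ)/def2-SVP throughout. Between B3LYP/def2-SVP and B3LYP-D3(BJ)/def2-SVP this step's barrier moves by -0.4 kcal/mol: from 83.2 kcal/mol to 82.8 kcal/mol. Among the 343 steps of its class computed alike the median move is -0.1 kcal/mol; between -0.8 kcal/mol and +0.4 kcal/mol lie eight of ten: this step lies inside that span. In the median the class hardly moves, by -0.1 kcal/mol: what matters is the allowance; for a next step of this class computed alike, add the class's median to its barrier at B3LYP/def2-SVP and allow 0.7 kcal/mol either way for the barrier at B3LYP-D3(BJ)/def2-SVP: in the class itself that held for eight of ten or more of the steps. Left as it stands, this step's 83.2 kcal/mol at B3LYP/def2-SVP lies 0.4 kcal/mol from its barrier at B3LYP-D3(BJ)/def2-SVP; the class's median added gives a sum of 83.1 kcal/mol, 0.3 kcal/mol away: within the allowance. The 343 steps counted include this step.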